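`N#C[C:3]1=[C:7](Cl)[O:5][C:4](=[O:6])[C:1]1=[O:8]>>N#C[C:3]([C:7](Cl)=[O:5])=[C:1]=[O:8].[C-:4]#[O+:6]`

`CCC[C:7]1=[C:3](C#N)[C:1](=[O:8])[C:4](=[O:6])[O:5]1>>CCC[C:7]([C:3](C#N)=[C:1]=[O:8])=[O:5].[C-:4]#[O+:6]`

Read from left to right, both reactions drawn here are of one class: each is a loss of carbon monoxide from a furan-2,3-dione to an alpha-oxoketene.

The single change between the two structures is the group on C7: a chlorine atom in the chloro member, a propyl group in the propyl member. Each reactant is a five-membered ring of C1, C3, C7, O5 and C4, with O5 as its one ring oxygen. C1 carries the ketone oxygen O8, and C4 carries the carbonyl oxygen O6. C3 bears the cyano group and is joined to C7 by the ring double bond. In both members two bonds break, O5-C4 and C4-C1, and no new bond forms between two atoms. The ring opens, and C4 leaves with O6 as carbon monoxide. O5-C7 rises to a double bond, C1-C3 rises to a double bond, C4-O6 rises to a triple bond, and C3-C7 drops to a single bond. The changed group stands on neither breaking bond: C7 is the direct neighbour of O5, an end of O5-C4. The other product is an open-chain alpha-oxoketene, in which C3 bears the cyano group, the ketene carbon C1 with O8, and the carbonyl carbon C7 with O5 and the changed group. C7 is an acid chloride carbon in the chloro member and a ketone carbon in the propyl member.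

The geometries come from B3LYP-D3(BJ)/def2-SVP for both levels; all barriers here are electronic energies in the gas phase; which barrier is the lower is said only for gaps over 1.0 kcal/mol; both members' barriers are counted from the reactant at its lowest located minimum.

For the chloro member the barrier at B3LYP-D3(BJ)/def2-SVP is 18.8 kcal/mol, for the propyl member it is 28.5 kcal/mol; the gap is 9.7 kcal/mol, and the lower barrier is the chloro member's.

The barriers at ωB97M-V/def2-TZVP are 18.5 kcal/mol for the chloro member and 27.0 kcal/mol for the propyl member; the gap is 8.5 kcal/mol, and the lower barrier is the chloro member's.

With the change of level the chloro member's barrier moves by -0.3 kcal/mol and the propyl member's by -1.5 kcal/mol: the gap (the propyl member's barrier less the chloro member's) goes from +9.7 kcal/mol to +8.5 kcal/mol and so moves by 1.2 kcal/mol.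

For the 345 pairs counted in this class, which 238 reactions make up, a single barrier moves by a median of 0.7 kcal/mol, the gap of a pair by a median of 0.5 kcal/mol, signs left aside; eight of ten gaps stay within 1.9 kcal/mol; counted over the 196 pairs whose gap is called at B3LYP-D3(BJ)/def2-SVP: the same order at ωB97M-V/def2-TZVP in 171, the other order in 2, too close to call in 23; this pair is one of those counted.

If a further pair of this class is in question, the gap at ωB97M-V/def2-TZVP is estimated as the gap at B3LYP-D3(BJ)/def2-SVP, plus or minus 1.9 kcal/mol in eight cases of ten; a single barrier moves further, though by less than twice as much: 0.7 kcal/mol in the median against 0.5 kcal/mol; the 1.9 kcal/mol comes from the spread of the gaps' moves and says nothing of the error of either level.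

This pair's own move of the gap, 1.2 kcal/mol, lies within the 1.9 kcal/mol that covers eight cases of ten; the order of the two holds, with the chloro member the lower at B3LYP-D3(BJ)/def2-SVP as at ωB97M-V/def2-TZVP.

How often such an estimate holds was counted on some computed cases of the class; for further cases it may hold less often.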